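Look at what sits on the reacting atoms in `[CH:2]#[N+:5][CH2-:4].C[C:8]#[C:6]c1ccc(C#N)cc1>>C[C:8]1=[C:6](c2ccc(C#N)cc2)[CH:2]=[N:5][CH2:4]1`. As drawn, from left to right, this step is a 1,3-dipolar cycloaddition of a nitrile ylide to an alkyne. What do you see on the ylide, `[CH:2]#[N+:5][CH2-:4]`? Its terminal carbon C2 carries one hydrogen and is triply bonded to N5, which bears the formal positive charge. N5 is also joined to C4, a methylene end with the formal negative charge. And on the alkyne, `C[C:8]#[C:6]c1ccc(C#N)cc1`? C8 carries a methyl group, and C6 carries a phenyl ring with a cyano group in the para position. Which bonds must form? You need two: C2-C6 and C4-C8. What is new in the product, `C[C:8]1=[C:6](c2ccc(C#N)cc2)[CH:2]=[N:5][CH2:4]1`? It holds a five-membered ring made of C2, N5, C4, C8 and C6, and it has no formal charges. C2 now bears its hydrogen and a double bond to N5, and C4 is a methylene group between N5 and C8. C6-C8, triple in the alkyne, is a double bond here, with the methyl group on C8 and the cyanophenyl ring on C6. The geometries come from B3LYP-D3(BJ)/def2-SVP; the barriers, electronic energies in the gas phase, count from the complex of the two partners. From B3LYP-D3(BJ)/def2-SVP to B3LYP-D3(BJ)/def2-TZVP this step's barrier goes from 13.7 kcal/mol to 13.9 kcal/mol: by +0.2 kcal/mol. Over 42 steps of the class, computed alike, that change has a median of +0.4 kcal/mol; its middle eight tenths run from -0.2 kcal/mol to +0.6 kcal/mol: this step lies inside that span. The class's median move is small, +0.4 kcal/mol, so it is the allowance that counts; for a next step computed alike expect the barrier at B3LYP-D3(BJ)/def2-TZVP within 0.6 kcal/mol of its barrier at B3LYP-D3(BJ)/def2-SVP plus the class's median: in the class itself that held for eight of ten or more of the steps. Taken as it is, this step's barrier at B3LYP-D3(BJ)/def2-SVP misses the one at B3LYP-D3(BJ)/def2-TZVP by 0.2 kcal/mol; adding the median gives 14.1 kcal/mol and leaves 0.2 kcal/mol: within the allowance. The 42 steps counted include this step.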